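`N/[N:4]=[C:7](\N)[O:3][C:5](=O)O`

Student: If a paper quotes a barrier for this acyl shift, how far does the number move when the level of theory is changed?

Tutor: Begin with the ring of atoms in which the bonds change. At the saddle point the reacting atoms C5, O3, C7 and N4 form a ring of four atoms. Now read the reactant `N/[N:4]=[C:7](\N)[O:3][C:5](=O)O`. The carboxyl carbon C5 hangs on O3, O3 is bonded to C7, and C7 carries a double bond to N4. In the product `N[N:4]([C:5](=O)O)[C:7](N)=[O:3]` the carboxyl group stands on nitrogen. So C5-N4 forms and C5-O3 breaks. Within the same step C7-O3 rises to a double bond and C7-N4 drops to a single bond. The carboxyl group has moved from oxygen to nitrogen across C7, and nothing else in the molecule is rebuilt.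

The saddle point and the minima on both sides of it were optimised at B3LYP-D3(BJ)/def2-SVP; the other levels are single points on those geometries. Two questions are open. How high is the climb at each level? And how does each of the other levels shift it against the geometry's own?

One convention comes ahead of the energies: what follows is electronic energy at B3LYP-D3(BJ)/def2-SVP in the gas phase wherever nothing else is named, with each barrier counted from the minimum at the reactant end of the path.

For the climb itself the calculation gives an answer level by level: on the geometries optimised at B3LYP-D3(BJ)/def2-SVP, the saddle point's and those of the minima on both sides, the barrier in electronic energy above the minimum at the reactant end of the path in the gas phase comes to 18.8 kcal/mol at B3LYP/def2-SVP, 20.1 kcal/mol at ωB97M-V/def2-TZVP and 19.0 kcal/mol at B3LYP-D3(BJ)/def2-SVP.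

The reaction energies have their own place. With the dispersion term left away, the calculation gives a reaction energy of -26.3 kcal/mol in electronic energy between the minima at the two ends of the path at B3LYP/def2-SVP//B3LYP-D3(BJ)/def2-SVP in the gas phase. The geometry's own level gives a reaction energy of -27.1 kcal/mol in electronic energy between the minima at the two ends of the path at B3LYP-D3(BJ)/def2-SVP in the gas phase. The other functional with its own basis set gives a reaction energy of -23.7 kcal/mol in electronic energy between the minima at the two ends of the path at ωB97M-V/def2-TZVP//B3LYP-D3(BJ)/def2-SVP in the gas phase.

Now the shifts of the barrier, in the same order of levels. According to the calculation, going from B3LYP-D3(BJ)/def2-SVP to B3LYP/def2-SVP//B3LYP-D3(BJ)/def2-SVP, in electronic energy in the gas phase, moves the barrier, counted from the minimum at the reactant end of the path, by 0.2 kcal/mol, which counts as about the same. For the remaining level the calculation finds that going from B3LYP-D3(BJ)/def2-SVP to ωB97M-V/def2-TZVP//B3LYP-D3(BJ)/def2-SVP, in electronic energy in the gas phase, raises the barrier, counted from the minimum at the reactant end of the path, by 1.1 kcal/mol.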